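I start where the forecaster started, with the two drawn structures and nothing else. The forecaster pictured a ring of four reacting atoms in which an ethyl carbon would be handed from a nitrogen to an oxygen. It reasoned that such a transfer should be costly, since the migrating carbon would have to meet the incoming oxygen from the side that the nitrogen leaves. The forecaster thought that the usual backside approach of a substitution would be closed to this carbon. It reasoned further that the amino and hydroxyl groups on the carbonyl carbon should make that carbon a poorer target for the nitrogen. A very high barrier was therefore expected, above what a polar addition would show. The forecaster judged that the product should lie above the starting pair in energy. It argued that the transition state would therefore look like the product. The old bond from the ethyl carbon to nitrogen was expected to be long and largely gone, and the new bond from nitrogen to the carbonyl carbon was expected to be substantially made. That is the whole forecast as I carry it forward.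

Now I fix the names before I touch anything else. In the calculation, partner A is `N[C:1](=[O:3])O`, which bears C1 and O3, and partner B is `[H]/N=[N:9]/[CH2:8]C`, which bears C8 and N9. I read the drawn changes next. N9-C1 forms. C8-O3 forms. C8-N9 breaks. The carbonyl bond C1-O3 drops to a single bond. The atoms C1, O3, C8 and N9 close the ring of four at the saddle point. In the product, `[H]/N=[N:9]\[C:1](N)(O)[O:3][CH2:8]C`, C1 carries the amino group, the hydroxyl group, the ethoxy oxygen and N9.

I go to geometry, bond by bond. I take the new bond to the carbonyl carbon to begin with. The optimised saddle point has an N9-C1 distance of 1.57 Å at the transition state. On that length, the forecast of 1.75 Å for N9-C1 was 0.18 Å too long. For scale, the same bond ends at an N9-C1 distance of 1.51 Å at the product end of the path.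

Next I look at the bond that the ethyl carbon gives up. It starts from a C8-N9 distance of 1.47 Å at the reactant end of the path. At the saddle point I find a C8-N9 distance of 2.20 Å at the transition state. The forecast of 2.10 Å for C8-N9 was 0.10 Å too short, which counts as a hit.

The third bond is the one from the ethyl carbon to oxygen. The structure shows a C8-O3 distance of 2.16 Å. Its end value is a C8-O3 distance of 1.43 Å at the product end of the path.

Which motion carries the system over the top? The saddle point has a single imaginary frequency of 503i cm-1. Within that mode, C8-O3 makes up 59% of the stretching of the three forming and breaking bonds in the imaginary mode, and C8-N9 makes up 37% of the stretching of the three forming and breaking bonds in the imaginary mode. For the remaining bond, N9-C1 makes up 4% of the stretching of the three forming and breaking bonds in the imaginary mode.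

Lengths are one measure. I want a second one, and I need its definition: by bond order is meant the Wiberg bond order in the IAO basis, by charge the IAO charge, at B3LYP-D3(BJ)/def2-SVP. With that settled, N9-C1 has covered 84% of the way to its product bond order at the transition state. For the bond that is given up, C8-N9 has covered 64% of the way to its product bond order. For the bond to oxygen, C8-O3 has covered 37% of the way to its product bond order. The carbonyl bond appears as C1-O3 with a bond order of 1.20. I also note the sequence: along the path N9-C1 changes before C8-O3, and along the path C8-N9 lags behind N9-C1. As a single figure for the three, on average the three forming and breaking bonds stand at 62% of their change in bond order at the transition state. As to where the saddle point stands on the path, the blind forecast that the transition state would be late holds: this is a late transition state.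

I check the flow of charge between the two molecules. At the top, partner B has given up 0.29 e of charge at the transition state.

Only the energies remain. I state the convention once: what follows is electronic energy at ωB97M-V/def2-TZVP on geometries from B3LYP-D3(BJ)/def2-SVP in the gas phase wherever nothing else is named, with each barrier counted from the complex of the two partners. The two ends of the path are separated by a reaction energy of 28.9 kcal/mol in electronic energy between the minima at the two ends of the path at ωB97M-V/def2-TZVP//B3LYP-D3(BJ)/def2-SVP in the gas phase. How high is the climb to the ring of four? The computed answer is a barrier in electronic energy above the complex of the two partners at ωB97M-V/def2-TZVP//B3LYP-D3(BJ)/def2-SVP in the gas phase that comes to 88.2 kcal/mol. Set against this number, the blind forecast of 62.0 kcal/mol for the barrier in electronic energy above the complex of the two partners at ωB97M-V/def2-TZVP//B3LYP-D3(BJ)/def2-SVP in the gas phase was 26.2 kcal/mol too low.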